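We start with the bonds, and the board shows `N#C[C-:6]([N+:4](C1CC1)=[CH2:8])[C:7](C1OCCO1)=[O:1]>>N#C[C:6]1=[C:7](C2OCCO2)[O:1][CH2:8][N:4]1C1CC1`. C8-O1 forms, and that is the one new bond in the drawing. N4-C8 drops to a single bond, C7-O1 drops to a single bond, and C6-C7 rises to a double bond. The step drawn here, read from left to right, is a ring closure of an acyl azomethine ylide to a 4-oxazoline. Let us look at what sits around these atoms. C8 is a methylene end on N4, and N4 carries the formal plus charge and a cyclopropyl group. C6 carries the formal minus charge and the cyano group, and C7 holds O1 and a dioxolane ring. The product as drawn has a new five-membered ring beside the dioxolane.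

So we have questions to put. How close are O1 and C8 at the saddle point? How far have the other bonds moved by then? Does the path pass through any intermediate? What happens to the charge on the two joining atoms?

The bond orders are of Wiberg's kind, in the IAO basis and the charges are IAO charges, at B3LYP-D3(BJ)/def2-SVP. In the calculation the two atoms meet at a C8-O1 distance of 2.01 Å at the transition state, against a C8-O1 distance of 1.46 Å at the product end of the path. C8-O1 has made 36% of its change in bond order at the transition state. On the old double bonds we find N4-C8 with a bond order of 1.43 and C7-O1 with a bond order of 1.46, and on the backbone C6-C7 with a bond order of 1.35. This is an early transition state, and the path runs in one stage.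

Now the charges. The oxygen starts with -0.46 e on O1 at the reactant end of the path and reaches -0.42 e on O1 at the transition state. The methylene carbon starts with -0.12 e on C8 at the reactant end of the path and reaches -0.01 e on C8 at the transition state.

How high is the climb, and where does the step end? Here the level is ωB97M-V/def2-TZVP//B3LYP-D3(BJ)/def2-SVP in the gas phase, energies are told in free energy (low modes after Grimme, 1 atm) and a barrier is measured from the minimum at the reactant end of the path, save where something else is named. The climb comes out as a barrier of 3.3 kcal/mol above the minimum at the reactant end of the path, in free energy (low modes after Grimme, 1 atm) at ωB97M-V/def2-TZVP//B3LYP-D3(BJ)/def2-SVP in the gas phase. The step ends with a -11.8 kcal/mol reaction energy between the minima at the two ends of the path, in free energy (low modes after Grimme, 1 atm) at ωB97M-V/def2-TZVP//B3LYP-D3(BJ)/def2-SVP in the gas phase.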